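Here is the reaction: `C(Oc1cc(cc(c1)-c1c(C)onc1C)[CH:7]=[O:6])C(C)C.C1C[C:5](=[CH:9]CC1)[N:10]1CCC[C@H]1[C:2]([OH:1])=O>>c1(-c2c(C)noc2C)cc(cc(OCC(C)C)c1)[C@H:7]([OH:6])[C@H:9]1/[C:5](CCCC1)=[N+:10]1\CCC[C@H]1[C:2](=O)[O-:1]`. How high does the barrier lie, and how far have the bonds come at the saddle point?

The forecaster pictured one single step, with the acid handing its proton to the aldehyde oxygen as the carbon-carbon bond forms. The step is an addition of a proline enamine to an aldehyde. Let us read the structures. In the substrate, C7 carries O6 as the aldehyde group. In the cyclohexanone proline enamine, C5 carries N10 and is doubly bonded to C9, and O1 carries H1 in the carboxylic acid group. Between reactants and product, C7-C9 forms, O6-H1 forms and H1-O1 breaks. C5-C9 falls to a single bond, N10-C5 becomes double, and C7-O6 turns into a single bond. The product carries a positive charge on N10 and a negative charge on O1.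

Now the forecaster's reasoning on the barrier. The forecaster reasoned that conjugation with the ring should make the aldehyde slightly less electrophilic than a simple aliphatic one. The alkoxy group and the isoxazole ring were expected to have little effect. The forecaster judged the enamine a good nucleophile. It assumed that the acid's contact with the carbonyl oxygen would pay for much of the preorganization. The forecaster reasoned that charge separation would be only partly offset by the close contact of the iminium nitrogen and the carboxylate. That cost should push the barrier up. Acid activation of the carbonyl and the concerted proton transfer should pull it down.

For the carbon-carbon bond, the forecaster reasoned that the transition state should be moderately late because the proton would move only once O6 had gained substantial negative charge. For the proton, the forecaster reasoned that the alkoxide would be much more basic than a carboxylate. It expected the proton to be well advanced and roughly shared between the two oxygens. H1-O1 should then be clearly stretched from a normal acid bond.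

OrbMol v2 (a neural network potential) produced both geometries and energies. Barriers start from the complex of both partners, in gas-phase electronic energy, if nothing else is said. The calculation yields a barrier that comes to 11.7 kcal/mol. The blind guess of 12.0 kcal/mol for the barrier proved 0.3 kcal/mol too high. Beside it stands a reaction energy that comes to -0.3 kcal/mol from one end of the path to the other. The path started from one starting conformer.

Now the bonds. GFN2-xTB yielded the Wiberg bond orders. The enamine part shows a C5-C9 bond order of 1.30 at the transition state and an N10-C5 bond order of 1.40. The aldehyde and acid groups show a C7-O6 bond order of 1.39 and an O1-C2 bond order of 1.26.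

The new carbon-carbon bond has a C7-C9 bond order of 0.45. The product has a C7-C9 distance of 1.58 Å at the product end of the path, and the saddle point has C7-C9 of length 1.95 Å at the saddle point. The forecast of 1.98 Å for C7-C9 ended up 0.03 Å too long.

Last comes the proton. The saddle point shows an H1-O1 bond order of 0.62 and an O6-H1 bond order of 0.22. The reactant has H1-O1 measuring 0.98 Å at the reactant end of the path, and the product has O6-H1 at 1.00 Å at the end of the path. H1-O1 at the transition state, 1.07 Å, is shorter than O6-H1, 1.41 Å. The blind guess of 1.20 Å for H1-O1 at the saddle proved 0.13 Å too long. The potential was fitted to ωB97M-V in def2-TZVPD. The energy of the saddle point was lowered by three tenths of a kcal/mol, a correction fitted to DFT on steps of this kind.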